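In the reactant `CC[C:7](CC)([CH2:2]C(F)(F)F)[S@:1](C)=[O:6]`, two ethyl groups and the sulfinyl sulfur S1 sit on C7, and a trifluoromethyl group sits on the neighbouring carbon C2. With its reacting atoms labelled, the step is `CC[C:7](CC)([CH2:2]C(F)(F)F)[S@:1](C)=[O:6]>>CC[C:7](CC)=[CH:2]C(F)(F)F.C[S:1][OH:6]`. The step drawn here, read from left to right, is a sulfoxide syn elimination. C7 bears no hydrogen, while C2 is a methylene carbon, and H2 is the one of its two hydrogens that moves. S1 carries a methyl group and the oxygen O6, and the drawing specifies its configuration. The product side holds two separate molecules. One is the alkene `CC[C:7](=[CH:2]C(F)(F)F)CC`, in which C2-C7 rises to a double bond. With two ethyl groups on C7, that double bond has no cis and trans forms as drawn. The other is `C[S:1][OH:6]`, a sulfenic acid with S1 between the methyl group and O6. C7-S1 and C2-H2 are gone from the product side. The new bond is H2-O6, which places the hydrogen from C2 on the oxygen that S1 carried in the reactant. S1 is a stereocentre in the reactant and is drawn as none in the sulfenic acid. The sulfur-oxygen bond is drawn double in the reactant and single in the sulfenic acid. Geometries, harmonic frequencies and energies are all computed at B3LYP-D3(BJ)/def2-SVP in the gas phase; a reaction energy here is the product side's energy less the reactant side's, taken between the separate, relaxed molecules of the two sides; throughout this class one molecule becomes two; free energies are for ideal gases at 298.15 K, each species at 1 atm; the entropy term of a correction is minus that temperature times the change of entropy, so a loss of entropy gives it a plus sign. This step's reaction energy is 12.2 kcal/mol in electronic energy and -4.8 kcal/mol in free energy: a correction of -17.0 kcal/mol. -14.9 kcal/mol is the entropy term by itself: splitting one molecule into two trades vibration for translation and rotation; the remaining -2.1 kcal/mol of the correction comes from zero-point energy and thermal enthalpy. Over all 8,900 computed steps in which one molecule becomes two, whatever their class, none larger than 27 non-hydrogen atoms, the correction has a median of -15.2 kcal/mol, and four in five lie between -17.1 kcal/mol and -13.4 kcal/mol; so the rule by the count of molecules reads, for a step of no known class: its electronic reaction energy less 15.2 kcal/mol, with 1.9 kcal/mol as the margin. The margin is too narrow for some kinds of splitting, though, which take off about 18 kcal/mol. Among 127 counted steps of this class the median correction is -15.7 kcal/mol; -17.3 kcal/mol to -14.5 kcal/mol holds four in five; the step told here stands inside that range. The reaction energy in free energy of a further step of this class is estimated as its electronic reaction energy less 15.7 kcal/mol, the margin being 1.6 kcal/mol, and at least four in five of the counted corrections lie that near the median; a margin here is on the correction alone, not on the reaction energy's own accuracy. On this step the rule by the count of molecules gives -3.0 kcal/mol against -4.8 kcal/mol computed: 1.8 kcal/mol apart, inside the count's margin of 1.9 kcal/mol. With the class's median instead, 12.2 kcal/mol less 15.7 kcal/mol makes -3.5 kcal/mol, 1.3 kcal/mol away from the computed -4.8 kcal/mol, inside the class's margin of 1.6 kcal/mol; on this step the class's rule is the closer of the two.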